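Look at what is drawn, and begin with the groups around the reacting atoms. Here is the methoxy member: `CO[CH2:9][C@@H:2](C=O)[O:8][C:1](SC)=[S:3]>>CO/[CH:9]=[CH:2]\C=O.CS[C:1](=[O:8])[SH:3]`. The ethyl member starts from `CC[CH2:9][C@@H:2](C=O)[O:8][C:1](=[S:3])SC`. In both, C2 carries the aldehyde group and the oxygen O8, and O8 leads on to C1 and the thiocarbonyl sulfur S3. The neighbouring carbon C9 carries H9 and the group that varies. Where does the change sit, then? On C9 itself, an atom that loses a bond. What must happen? H9-S3 forms, while H9-C9 and C2-O8 break. C9-C2 rises to a double bond, O8-C1 rises to a double bond, and C1-S3 drops to a single bond.

What would you guess from these structures alone? The forecaster reasoned that the methoxy group would pull electrons through the sigma framework and make H9 more acidic. It argued that this pull would ease the transfer of H9 to S3. The forecaster expected the oxygen lone pairs to delocalize into the forming double bond. It thought the ethyl group would offer only weak help. It reasoned that the pull of the methoxy group on C2 next door would work against all this, and it judged that effect to be the smaller one. The forecaster concluded that the methoxy member would have the lower barrier, and it guessed a figure for the gap.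

Now to the calculation. Energies are given in electronic energy at ωB97M-V/def2-TZVP//B3LYP-D3(BJ)/def2-SVP in the gas phase and a barrier is counted from the reactant at its lowest located minimum, unless something else is named. First, the order of the two members: the blind forecast that the methoxy member would have the lower barrier does not hold: the barrier in electronic energy above the reactant at its lowest located minimum at ωB97M-V/def2-TZVP//B3LYP-D3(BJ)/def2-SVP in the gas phase for the methoxy member, 46.2 kcal/mol, is higher than that for the ethyl member, 44.2 kcal/mol. The blind forecast of 3.0 kcal/mol for the gap by which the methoxy member would lie below the other, both barriers taken in electronic energy above the reactant at its lowest located minimum at ωB97M-V/def2-TZVP//B3LYP-D3(BJ)/def2-SVP in the gas phase, came out 5.0 kcal/mol too large. Swap the methoxy group for the ethyl group on C9, and the barrier in electronic energy above the reactant at its lowest located minimum at ωB97M-V/def2-TZVP//B3LYP-D3(BJ)/def2-SVP in the gas phase of the ethyl member lies 2.0 kcal/mol below that of the methoxy member.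

What do the transition states look like? In each member the reacting atoms form a ring of six atoms. For the bonds, by bond order is meant the Wiberg bond order in the IAO basis, at B3LYP-D3(BJ)/def2-SVP. The group stands on C9. The next bond to ask about is H9-C9. At the transition state of the methoxy member, H9-C9 and H9-S3 are about equally far along. And what about C2-O8, on the neighbouring carbon? C2-O8 is further along than H9-S3 at the transition state of the methoxy member, and at the transition state of the methoxy member, H9-C9 is less advanced than C2-O8. Turn to the ethyl member: C2-O8 is further along than H9-S3 at the transition state of the ethyl member, and C2-O8 is further along than H9-C9 at the transition state of the ethyl member. Set the two side by side, and the two members are about the same in the H9-S3 distance, the H9-C9 distance, the C2-O8 distance, the share of its change in bond order that H9-S3 has made, the share of its change in bond order that H9-C9 has made and the share of its change in bond order that C2-O8 has made, all at the transition state. On the position along the path, the transition state is central in both members.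

Where does the step end? The reaction energy in electronic energy between the separate, relaxed molecules of the two sides at ωB97M-V/def2-TZVP//B3LYP-D3(BJ)/def2-SVP in the gas phase for the ethyl member, 9.9 kcal/mol, is higher than that for the methoxy member, 3.4 kcal/mol. One last pair of barriers: the barrier in electronic energy above the reactant at its lowest located minimum at B3LYP-D3(BJ)/def2-SVP in the gas phase for the methoxy member, 39.4 kcal/mol, and that for the ethyl member, 38.4 kcal/mol, are about the same.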